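The 2-furyl member: `CC[B:3](CC)[CH2:4]/[CH:9]=[CH:1]/c1ccco1>>CC[B:3](CC)[C@H:1](c1ccco1)[CH:9]=[CH2:4]`

The trifluoromethoxy member: `CC[B:3](CC)[CH2:4]/[CH:9]=[CH:1]/OC(F)(F)F>>CC[B:3](CC)[C@@H:1](OC(F)(F)F)[CH:9]=[CH2:4]`

Taken from left to right as drawn, the one reaction is a 1,3-borotropic shift of an allylboron compound and so is the other.

One group is changed between the two structures: the 2-furyl member has a furan ring, attached through the ring carbon next to the ring oxygen, and the trifluoromethoxy member has a trifluoromethoxy group, attached through its oxygen. Left-hand side, both members: boron B3 carries two ethyl groups and the methylene carbon C4; C4 is bonded to C9, and C9 is double-bonded to C1, which carries the changed group and one hydrogen. Right-hand side, both members: an isomer of that molecule, with B3 on C1 and a terminal alkene at the C9 and C4 end. The bond changes are the same in both reactions. B3-C1 forms and is the new bond of the right-hand side. B3-C4 breaks. C4-C9 rises to a double bond. C9-C1 drops to a single bond. On the left-hand side the changed group stands on C1, the alkene carbon at the end of the chain away from boron. On the right-hand side it stands on that same C1, now directly bonded to B3. On both sides, then, the group is attached to an atom whose bonds change.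

Which member has the lower, that is the more negative, reaction energy is said only for differences above 1.0 kcal/mol; one definition serves both members: right-hand side less left-hand side, taken between the reactant and the product, each at its lowest located minimum; reactants and products keep the structures optimised at B3LYP-D3(BJ)/def2-SVP, where their harmonic frequencies are computed as well; what is compared throughout is the reaction energy at B3LYP-D3(BJ)/def2-SVP in the gas phase; the zero-point-corrected energy of a molecule is its electronic energy together with what its harmonic vibrations hold at absolute zero.

Taken in electronic energy, the reaction energy is 6.6 kcal/mol in the 2-furyl member's case and 0.5 kcal/mol in the trifluoromethoxy member's; the difference comes to 6.1 kcal/mol, and the lower value belongs to the trifluoromethoxy member.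

In the zero-point-corrected energy the reaction energy of the 2-furyl member is 6.8 kcal/mol and that of the trifluoromethoxy member 0.1 kcal/mol: a difference of 6.7 kcal/mol, and the trifluoromethoxy member lies lower.

The trifluoromethoxy member's reaction energy less the 2-furyl member's equals the energy of an exchange on paper, in which the trifluoromethoxy member's reaction runs forwards and the 2-furyl member's backwards.

The shifts from electronic energy to the zero-point-corrected energy are +0.2 kcal/mol (the 2-furyl member) and -0.4 kcal/mol (the trifluoromethoxy member); that takes the difference from -6.1 kcal/mol to -6.7 kcal/mol: a change of 0.6 kcal/mol.

Within the class (88 counted pairs from 89 reactions), 0.4 kcal/mol is the median size of a difference's change, 0.2 kcal/mol that of a reaction energy's shift; in eight pairs out of ten the change is 0.6 kcal/mol or less; a lower member can be named in electronic energy in 69 pairs: in the zero-point-corrected energy the same member is lower in 69, the other in none, and the call is too close in none; that count includes this pair.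

Looking ahead to the next pair of this class, take the difference in the zero-point-corrected energy to be its value in electronic energy: within 0.6 kcal/mol of that value eight times out of ten; the ranking is kept in 69 of 69 ranked pairs; single reaction energies are shifted no more than differences in this class: 0.2 kcal/mol against 0.4 kcal/mol in the median; what is measured is the change of the kind of energy, not the error of the harmonic treatment.

This pair's own difference changes by 0.6 kcal/mol between the two settings, within the rule's 0.6 kcal/mol; and the trifluoromethoxy member keeps the lower reaction energy from electronic energy to the zero-point-corrected energy.

How often such an estimate holds was counted on some computed cases of the class; for further cases it may hold less often.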